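I begin with what stays put: the sulfur and nitrogen ring on the side chain, with its methylfuran group, is the same on both sides of the step. Here is the step: `[CoH:6]<-1(<-[P:1](c2ccccc2)(c2ccccc2)c2ccccc2)(<-[C-]#[O+])(<-[CH2:4]=[CH:5]1CN1C(S/C(=C\c2oc(cc2)C)C1=O)=S)<-[C-:2]#[O+]>>[Co:6](<-[C-:2]#[O+])(<-[P:1](c1ccccc1)(c1ccccc1)c1ccccc1)([C@@H:5]([CH3:4])CN1C(S/C(C1=O)=C\c1oc(C)cc1)=S)<-[C-]#[O+]`. What happens here is a hydride shift from cobalt to the end carbon of a bound alkene. I read the metal now. At the start Co6 carries triphenylphosphine and two carbon monoxide ligands, and H6 sits on it too, along with the alkene C4 and C5. I look at the labels again. C4-H6 forms while Co6-H6 and Co6-C4 turn into an agostic contact. I take stock of my sources before I touch the shape. The source of the energies and coordinates is OrbMol v2 (a neural network potential); OrbMol v2 approximates ωB97M-V/def2-TZVPD, and a small network trained at that level on like steps corrected geometries and energies alike. The drawing leaves me some questions. How does the alkene lie against Co6 and H6? Where does P1 stand on Co6? Does Co6 let go of H6 and C4 entirely? What spin does the complex carry? I take them in turn. At the start the alkene lies across the line from Co6 to H6, and at the transition state it is still partly turned. On Co6, P1 starts beside H6, and at the end it still stands beside H6. It is not drawn, but at the end H6 and C4 are still held by Co6, an agostic contact. The complex was computed as a singlet at all three points. Now I follow the moving atoms through the three points. C4-H6 passes from 1.67 Å at the top to 1.17 Å at the finish. At the top Co6-H6 comes to 1.49 Å; it is 1.47 Å at the outset and 1.75 Å at the finish. Co6-C4 is 2.05 Å at the outset, 2.10 Å at the top and 2.21 Å at the finish. C5-C4 passes from 1.40 Å through 1.41 Å at the top to 1.50 Å. Then I check the atoms that stay on the metal. Co6-C5 is 2.05 Å at the top and 1.96 Å at the finish. Co6-C2 runs from 1.81 Å through 1.77 Å at the top to 1.75 Å. The angle C5-Co6-H6 is 87° at the top. Next I want the energies. Counting starts at the starting form, in gas-phase electronic energy. The path crosses a saddle point 8.5 kcal/mol above the start. The barrier rests on a single starting conformer. The step ends 1.8 kcal/mol below its start, and that leaves a barrier that comes to 10.3 kcal/mol for the way back. I note the limits of my picture. One arrangement of the ligands was computed. No other reactive group of the molecule was tried. The earlier and later steps of the cycle were not computed. One last note for my energies: the electronic energies contain no zero-point energy, and a hydrogen moves in this step.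

The calculation did not choose which carbon ends on cobalt; the drawing set it.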